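`COC(OC)[C:5]1=[CH:8][C:9](C)(C)[S:6][CH:2]=[CH:7]1`

Two methyl groups sit on C9, the saturated ring carbon bonded to S6, and a dimethoxymethyl group sits on C5, with one hydrogen on each of C2, C7 and C8. The step as drawn is `COC(OC)[C:5]1=[CH:8][C:9](C)(C)[S:6][CH:2]=[CH:7]1>>COC(OC)/[C:5]([CH:8]=[C:9](C)C)=[CH:7]/[CH:2]=[S:6]`. As drawn, from left to right, this step is a six-electron ring opening of a 2H-thiopyran, in which the bond from sulfur to the saturated ring carbon breaks, to an open-chain thiocarbonyl compound with a cis middle double bond. On the left stands a six-membered ring of five carbons and one sulfur, with its two double bonds at C8-C5 and C7-C2. On the right stands an open chain, an isomer of that ring, running from C9 through C8, C5, C7 and C2 to S6. The one bond that is gone is S6-C9, and no bond forms between atoms that were apart on the left. S6 has two carbon neighbours in the ring, C2 and C9, and in the chain it has C2 alone. C9 and S6, ring neighbours on the left, are the two ends of the chain on the right. S6-C2 rises to a double bond, which gives the thiocarbonyl end. C9-C8 rises to a double bond at the other end. C5-C7 rises to a double bond in the middle of the chain. C8-C5 drops to a single bond, and C7-C2 drops to a single bond. Each reaction energy is the difference between the reactant and the product, each at its lowest located minimum: what the product side has, less what the reactant side has; in this class one molecule becomes another; a single level serves throughout, B3LYP-D3(BJ)/def2-SVP in the gas phase, for geometries and harmonic frequencies too; free energies are for ideal gases at 298.15 K, each species at 1 atm. This step's reaction energy is 14.9 kcal/mol in electronic energy and 12.1 kcal/mol in free energy: a correction of -2.8 kcal/mol. Of this correction -0.3 kcal/mol is zero-point energy and thermal enthalpy and -2.5 kcal/mol the entropy term. Class aside, over 14,077 computed steps in which one molecule becomes another, none larger than 26 non-hydrogen atoms, the median of the corrections is 0.0 kcal/mol and four in five fall between -1.7 kcal/mol and +2.8 kcal/mol; without a class to go by, the estimate is the electronic reaction energy itself, give or take 2.8 kcal/mol. In this class by itself 290 steps are counted: a median correction of -2.8 kcal/mol, with four in five from -3.5 kcal/mol to -2.0 kcal/mol; the step told here stands inside that range. For a further step of the class: take 2.8 kcal/mol off its electronic reaction energy to obtain the one in free energy; margin 0.8 kcal/mol, that range's farthest reach from its median; it is the correction's spread that the margin measures: how accurate the reaction energy is at this level is another matter. On this step the coarser rule adds nothing: 14.9 kcal/mol against 12.1 kcal/mol computed, 2.8 kcal/mol apart, inside the coarser rule's margin of 2.8 kcal/mol. With the class's median, 14.9 kcal/mol less 2.8 kcal/mol, the estimate for this step, 12.1 kcal/mol, meets the computed value to the tenth; the nearer estimate is the class's.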